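`c1cncc(-c2cc[n:1][c:9]([N:2]=[N+:5]=[N-:8])c2)c1`

An azide group sits on C9, and C9 stands right next to the ring nitrogen N1 of a pyridine ring: `c1cncc(-c2cc[n:1][c:9]([N:2]=[N+:5]=[N-:8])c2)c1>>c1cncc(-c2cc[n:1]3[n:8][n:5][n:2][c:9]3c2)c1`. As drawn, from left to right, this step is an azide-tetrazole ring closure.

Take the left side first. N1 is the nitrogen of the pyridine ring that holds all the labelled ring atoms, and it carries no substituent: its two neighbours are C9 and a ring carbon bearing hydrogen. C9 is bonded to N1, to N2 of the azide and to a ring carbon bearing hydrogen. The ring carbon beyond that one bears a second pyridine ring. This second ring is joined through a carbon separated from its own nitrogen by one ring carbon; it holds none of the labelled atoms and is drawn the same on both sides of the arrow. The azide is a chain of three nitrogens: N2 on the ring carbon, N5 in the middle with a formal plus charge, and N8 at the free end with a formal minus charge.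

N1 and N2 are both bonded to C9, and the chain runs on from N2 through N5 to N8. The free end of the azide can reach the ring nitrogen, and N1-N8 forms. No bond breaks, and no atom is gained or lost. C9-N2 gains double-bond character.

New in the product `c1cncc(-c2cc[n:1]3[n:8][n:5][n:2][c:9]3c2)c1` is a five-membered ring of N1, N8, N5, N2 and C9, fused to the six-membered ring at C9 and N1. N1 now bears three ring bonds, and the formal charges of the azide are gone.

The geometries come from B3LYP-D3(BJ)/def2-SVP; the barriers, electronic energies in the gas phase, count from the reactant at its lowest located minimum. Between B3LYP-D3(BJ)/def2-SVP and B3LYP-D3(BJ)/def2-TZVP this step's barrier moves by -0.1 kcal/mol: from 20.7 kcal/mol to 20.6 kcal/mol. For that change the class's median is -0.1 kcal/mol over 355 steps computed alike; eight of ten lie between -0.5 kcal/mol and +0.7 kcal/mol; this step lies inside that span. The class's median move, -0.1 kcal/mol, is small: what counts on a next step of this class computed alike is the allowance: the barrier at B3LYP-D3(BJ)/def2-SVP with the median added came within 0.8 kcal/mol of the barrier at B3LYP-D3(BJ)/def2-TZVP in eight of ten or more of these steps. For this step the sum is 20.6 kcal/mol and the barrier at B3LYP-D3(BJ)/def2-TZVP 20.6 kcal/mol: 0.0 kcal/mol apart, within the allowance.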